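Question: which bonds change in the step `C[N:3]([C:9]#N)/[CH:5]=[N:1]/O>>C/[N:3]=[CH:5]/[N:1](O)[C:9]#N`, how is its barrier corrected, and what margin belongs on a further step of its kind? As drawn, N3 carries a methyl group and, through C9, a cyano group, while its neighbour C5 carries one hydrogen and stands doubly bonded to N1, which carries a hydroxyl group. A carbon-nitrogen bond forms, a carbon-nitrogen bond breaks, a carbon-nitrogen single bond becomes a double bond and a carbon-nitrogen double bond becomes a single bond: this step and the other members of its class, steps that start from one molecule, taken from a public data set and computed anew, share this pattern of bonds. Of a structure only the changing bonds, and which of them have an atom in common, decide on membership; 9 non-hydrogen atoms is the largest member's size. Reactant and product are isomers, each an open chain with no formal charge. Four atoms react: N1, C5, N3 and C9. C9 is the carbon of the cyano group, and in the reactant its single bond runs to N3, the nitrogen two bonds away from N1 along the chain. That group changes its nitrogen. The new bond N1-C9 forms, and N3-C9 breaks in the same step. C5-N3 rises to a double bond, and N1-C5 drops to a single bond. At the saddle point N1, C5, N3 and C9 form a ring of four atoms. In the product N1 bears three single bonds, to C5, to the hydroxyl oxygen and to C9, while N3 bears the methyl group and the double bond to C5. In this class one molecule passes through the saddle point; level, geometries and harmonic frequencies: B3LYP-D3(BJ)/def2-SVP, gas phase; both barriers count from the minimum at the reactant end of the path. The energy that vibrations keep at absolute zero, the zero-point energy, differs between starting point and saddle point: that difference is added to the electronic barrier. With zero-point energy the barrier of this step reads 48.6 kcal/mol, in electronic energy 50.0 kcal/mol: they differ by the correction, -1.4 kcal/mol. Among 76 steps of this class the correction runs from -3.1 kcal/mol to -1.5 kcal/mol in four cases of five, with -2.2 kcal/mol as its median; the step told here lies over that range. Taking 2.2 kcal/mol off the electronic barrier of each of these steps gave the one with zero-point energy to within 0.9 kcal/mol in at least four cases in five: the margin to keep. 50.0 kcal/mol less 2.2 kcal/mol leaves 47.8 kcal/mol; computed: 48.6 kcal/mol; the gap, 0.8 kcal/mol, lies inside the margin; the margin is the longer of that range's two sides from the median, so a step beyond the end nearer the median can still lie inside it.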